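`[H]/[N:8]=[C:4](\O)[CH2:6][CH:9]=O>>O=[CH:9][NH:8][C:4](O)=[CH2:6]`

Of the carbon atoms in this chain, the imidic acid carbon, the methylene carbon and the aldehyde carbon, whose charge turns more negative than any other on the way to the transition state?

As drawn, the reactant is a short chain: an imine nitrogen bearing hydrogen, doubly bonded to a carbon that carries a hydroxyl group, then a methylene group, then an aldehyde group. In the product the formyl group sits on nitrogen. C9-N8 forms and C6-C9 breaks, the reacting atoms making a ring of four atoms at the transition state.

Reactant end of the path, transition state, product end: in that order, the labelled atoms' IAO charges, at B3LYP-D3(BJ)/def2-SVP, in e: C9 0.28, 0.29, 0.32; C6 -0.33, -0.46, -0.45; C4 0.36, 0.39, 0.31; N8 -0.49, -0.32, -0.31.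

C6 is the methylene carbon of the drawing, placed between the hydroxyl-bearing carbon and the formyl group, and in the calculation among the labelled atoms C6 has become more negative by 0.13 e on the way to the transition state, more than any other.

N8 is the imine nitrogen, which carries one hydrogen and is joined to the hydroxyl-bearing carbon; on the way to the transition state N8 has become more positive by 0.17 e: the largest such shift among the labelled atoms.

By the transition state the larger part of the shift in charge on the labelled atoms has taken place.

Bond by bond, the Wiberg order (IAO basis, at B3LYP-D3(BJ)/def2-SVP) at the reactant end of the path, the transition state, the product end: C9-N8 0.01, 0.69, 1.16; C6-C9 0.97, 0.55, 0.02; C6-C4 0.98, 1.16, 1.75; C4-N8 1.86, 1.52, 1.07.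

The synchronicity at the transition state is 0.86: it is counted only over the bonds that form or break (C9-N8 and C6-C9), not over those that only change their order, and 1 would mean that all of them have gone through the same share of their change in bond order.

The Wiberg orders of an atom's own changing bonds, summed at the reactant end of the path, then at the transition state, then at the product end: C6 (C6-C9 and C6-C4): 1.95, 1.71, 1.77, with a value at the transition state that is neither its lowest nor its highest by as much as 0.10; N8 (C9-N8 and C4-N8): 1.87, 2.21, 2.23, with a value at the transition state that is neither its lowest nor its highest by as much as 0.10.

For the passage of the formyl group from the methylene carbon to the nitrogen, the computed path shows a barrier in electronic energy above the minimum at the reactant end of the path at ωB97M-V/def2-TZVP//B3LYP-D3(BJ)/def2-SVP in the gas phase that comes to 41.9 kcal/mol.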